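The forecaster could see the structures of the two molecules, the bonds that change, the level, the medium and the question asked. It could see no number of the calculation: no energy, no length, no bond order and no charge. The reaction as drawn is `Cl/[CH:1]=[CH:4]/[CH:8]=[CH2:2].FC(F)[CH:5]=[O:7]>>FC(F)[C@@H:5]1[C@@H:1](Cl)[CH:4]=[CH:8][CH2:2][O:7]1`. The step drawn here, read from left to right, is a hetero-Diels-Alder reaction of a diene with a heterodienophile. Of the two molecules, partner A is `[CH2:2]=[CH:8]/[CH:4]=[CH:1]/Cl`, which bears C1, C2, C4 and C8, and partner B is `[O:7]=[CH:5]C(F)F`, which bears C5 and O7.

Partner A is an open chain of four carbons, C1, C4, C8 and C2, with double bonds at C1-C4 and C8-C2. C1 bears the chlorine, and C2 is a methylene end. Partner B is an aldehyde: C5 is its carbonyl carbon and bears the difluoromethyl group, and O7 is its carbonyl oxygen. In the product C5 is bonded to C1 and O7 to C2, so a ring of six atoms closes, made up of C1, C4, C8, C2, O7 and C5. Two bonds form, C1-C5 and C2-O7. C4-C8 rises to a double bond, and C1-C4, C8-C2 and C5-O7 each drop to a single bond. What the drawing leaves open is how high the barrier stands, how long the two new bonds are at the transition state and where on the path that point lies.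

The forecaster reasoned that the carbonyl group of partner B was strongly polarized. It reasoned that the difluoromethyl group next to C5 would pull further electron density away from that carbon. C5 should then be a decidedly electrophilic carbon, while O7 should stay electron-rich. The forecaster assumed that the terminal carbons of the diene were its nucleophilic sites. It reasoned, probably mistakenly, that the lone pairs of the chlorine would make C1 the better partner for C5 (their donation tends instead to make the far end, C2, the more nucleophilic one). C1-C5 was therefore expected to be well advanced at the transition state. The forecaster judged the oxygen end of partner B to be the less reactive one, so it expected C2-O7 to be still long at that point. It reasoned that the lack of a catalyst would keep the barrier up, and that the electron-poor carbonyl group would moderate it. The forecaster pictured a ring still remote from its final geometry at the transition state, and it concluded that this point would be central.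

Now the calculation. Unless something else is named, an energy here is an electronic energy at ωB97M-V/def2-TZVP on geometries from B3LYP-D3(BJ)/def2-SVP in the gas phase and a barrier is counted from the separated molecules. The overall step has a reaction energy that comes to -31.8 kcal/mol in electronic energy between the separate, relaxed molecules of the two sides at ωB97M-V/def2-TZVP//B3LYP-D3(BJ)/def2-SVP in the gas phase. The climb to the saddle point is the next question. On the geometries optimised at B3LYP-D3(BJ)/def2-SVP, the saddle point's and those of the minima on both sides, the barrier in electronic energy above the separated molecules in the gas phase comes to 15.4 kcal/mol at B3LYP-D3(BJ)/def2-SVP, 14.5 kcal/mol at B3LYP-D3(BJ)/6-31G(d), 20.3 kcal/mol at M06-2X/6-311+G(d,p), 14.0 kcal/mol at PBE0-D3(BJ)/def2-SVP and 23.0 kcal/mol at ωB97M-V/def2-TZVP. The blind forecast of 27.0 kcal/mol for the barrier in electronic energy above the separated molecules at ωB97M-V/def2-TZVP//B3LYP-D3(BJ)/def2-SVP in the gas phase lies 4.0 kcal/mol over the calculated value.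

Next comes the shape of the path. The path runs in one stage, and along the path C1-C5 and C2-O7 change together. For the new carbon-carbon bond, the optimised saddle point has a C1-C5 distance of 2.13 Å at the transition state. The forecast of 2.05 Å for C1-C5 is 0.08 Å shorter than the calculated value and counts as a hit. The new carbon-oxygen bond appears in the same structure with a C2-O7 distance of 2.01 Å. The forecast of 2.32 Å for C2-O7 is 0.31 Å longer than the calculated value. The product end of the path has a C1-C5 distance of 1.53 Å at the product end of the path and a C2-O7 distance of 1.42 Å.

The charges are IAO charges and the bond orders are of Wiberg's kind, in the IAO basis, at B3LYP-D3(BJ)/def2-SVP. The two new bonds carry a bond order of 0.41 for C1-C5 at the transition state and a bond order of 0.36 for C2-O7. The chain of partner A has a bond order of 1.40 for C1-C4, a bond order of 1.42 for C4-C8 and a bond order of 1.45 for C8-C2. The carbonyl group of partner B stands at a bond order of 1.47 for C5-O7. Across the forming ring, partner A has given up 0.21 e of charge at the transition state, and partner B has taken up 0.21 e of charge at the transition state.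

The remaining question is the position of the transition state on the path. C1-C5 has made 41% of its change in bond order at the transition state, and C2-O7 has made 37% of its change in bond order. The two forming bonds have made 39% of their change in bond order on average. The blind forecast that the transition state would be central does not hold: the transition state is early.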